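`C/[N:2]=[C:7](\c1ccco1)[O:8][C:4](C)=O`

One bond has to be made, N2-C4, and one has to be broken, O8-C4, in `C/[N:2]=[C:7](\c1ccco1)[O:8][C:4](C)=O>>C[N:2]([C:7](c1ccco1)=[O:8])[C:4](C)=O`. As drawn, from left to right, this step is a Mumm rearrangement.

The reactant is a single molecule built around C7. This carbon carries three things: a furan ring, joined through the ring carbon next to the ring oxygen; a double bond to N2; and a single bond to O8. N2 bears a methyl group and has no hydrogen. O8 links C7 to C4, the carbonyl carbon of an acetyl group, and C4 holds its own carbonyl oxygen, a methyl group and O8. The drawn double bond has a fixed geometry: the methyl group on N2 stands on the same side as the furan ring, and O8 stands across from that methyl group. The four reacting atoms make the chain N2, C7, O8, C4, with N2 and C4 at its two ends and no bond between them in the reactant.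

The acetyl group is the part that changes partners: N2-C4 forms and O8-C4 breaks. C7-O8 rises to a double bond, and C7-N2 drops to a single bond. No atom enters or leaves, and the furan ring stays on C7. The product is an imide: N2 now bears three carbons, namely its methyl group, C4 and C7, and O8 is now the carbonyl oxygen on C7.

Electronic energies in the gas phase, barriers from the reactant at its lowest located minimum; both levels on geometries from B3LYP-D3(BJ)/def2-SVP. The barrier of this step: 17.6 kcal/mol at B3LYP/def2-SVP; 17.5 kcal/mol at B3LYP-D3(BJ)/def2-SVP; the move, -0.1 kcal/mol. Its class, 52 steps computed alike, has a median of -0.9 kcal/mol for that change, with eight of ten from -1.8 kcal/mol to +0.3 kcal/mol: this step lies inside that span. Add the class's median to a barrier at B3LYP/def2-SVP: in eight of ten or more of these steps the sum lay within 1.2 kcal/mol of the barrier at B3LYP-D3(BJ)/def2-SVP; on a next step of the class allow for as much. This step's own sum, 16.7 kcal/mol, misses its barrier at B3LYP-D3(BJ)/def2-SVP by 0.8 kcal/mol: within the allowance; with nothing added the two barriers lie 0.1 kcal/mol apart; this step is itself among the 52 steps counted.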